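What sits on the reacting atoms of `CO[C:1]1=[CH:2][C:9](=O)[C@@H:8]1C[Si](C)(C)C>>CO/[C:1]([CH:2]=[C:9]=O)=[CH:8]\C[Si](C)(C)C`? C1 carries a methoxy group, and C8 carries a trimethylsilylmethyl group and one hydrogen. C2 bears one hydrogen, and C9 is the carbonyl carbon. The ring as drawn has four atoms. What must change to reach the open chain? The C9-C8 bond breaks, C1-C8 rises to a double bond, C9-C2 rises to a double bond, and C2-C1 drops to a single bond.

As drawn, from left to right, this step is an electrocyclic ring opening of a cyclobutenone to a vinylketene.

What could one claim from the structures alone? The forecaster reasoned that the opening is a single concerted event with no intermediate. It expected the release of the closed ring to help as C9-C8 lengthens. The lone pair of the methoxy group on C1 should ease the saddle point, and the group on C8 should help as a mild donor. The forecaster concluded that these features should lower the barrier. For the end point, the forecaster reasoned that opening the ring would be largely offset by forming a ketene, a less stable carbonyl form. It expected conjugation with the methoxy-bearing alkene to place the open product slightly below the ring.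

A number means nothing until its terms are known. Throughout, the level is ωB97M-V/def2-TZVP//B3LYP-D3(BJ)/def2-SVP in the gas phase and the energies are given in electronic energy, unless something else is named; a barrier is counted from the reactant at its lowest located minimum.

How high, then, is the saddle point? The calculation gives a barrier of 26.4 kcal/mol in electronic energy above the reactant at its lowest located minimum at ωB97M-V/def2-TZVP//B3LYP-D3(BJ)/def2-SVP in the gas phase. The blind forecast of 27.0 kcal/mol for the barrier in electronic energy above the reactant at its lowest located minimum at ωB97M-V/def2-TZVP//B3LYP-D3(BJ)/def2-SVP in the gas phase was 0.6 kcal/mol too high, which counts as a hit.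

How much of that number belongs to the method? Across the same structures, the barrier in electronic energy above the reactant at its lowest located minimum in the gas phase, always with the saddle point and the minima on both sides as optimised at B3LYP-D3(BJ)/def2-SVP, comes to 22.9 kcal/mol at B3LYP-D3(BJ)/def2-SVP, 21.6 kcal/mol at B3LYP-D3(BJ)/def2-TZVP, 25.7 kcal/mol at M06-2X/6-311+G(d,p), 27.2 kcal/mol at ωB97X-D/6-311+G(d,p) and 26.4 kcal/mol at ωB97M-V/def2-TZVP. What does each method do to the number from the geometry's own level? Set against B3LYP-D3(BJ)/def2-SVP, B3LYP-D3(BJ)/def2-TZVP//B3LYP-D3(BJ)/def2-SVP lowers the barrier, counted from the reactant at its lowest located minimum, by 1.4 kcal/mol, both in electronic energy in the gas phase. On the same reference, set against B3LYP-D3(BJ)/def2-SVP, M06-2X/6-311+G(d,p)//B3LYP-D3(BJ)/def2-SVP raises the barrier, counted from the reactant at its lowest located minimum, by 2.8 kcal/mol, both in electronic energy in the gas phase. Likewise, set against B3LYP-D3(BJ)/def2-SVP, ωB97X-D/6-311+G(d,p)//B3LYP-D3(BJ)/def2-SVP raises the barrier, counted from the reactant at its lowest located minimum, by 4.3 kcal/mol, both in electronic energy in the gas phase.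

And what does a surrounding continuum do? Going from the gas phase to a conductor-like polarizable continuum model of acetonitrile at B3LYP-D3(BJ)/def2-SVP, in electronic energy, raises the barrier, counted from the reactant at its lowest located minimum, by 1.7 kcal/mol. For the same solvent, going from the gas phase to the SMD (solvation model based on density) continuum model of acetonitrile at B3LYP-D3(BJ)/def2-SVP, in electronic energy, raises the barrier, counted from the reactant at its lowest located minimum, by 1.9 kcal/mol. A second solvent comes next: going from the gas phase to a conductor-like polarizable continuum model of toluene at B3LYP-D3(BJ)/def2-SVP, in electronic energy, moves the barrier, counted from the reactant at its lowest located minimum, by 0.9 kcal/mol, which counts as about the same. With its other model, going from the gas phase to the SMD (solvation model based on density) continuum model of toluene at B3LYP-D3(BJ)/def2-SVP, in electronic energy, raises the barrier, counted from the reactant at its lowest located minimum, by 1.3 kcal/mol.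

Where does the step lead? The path ends with a 6.6 kcal/mol reaction energy in electronic energy between the minima at the two ends of the path at ωB97M-V/def2-TZVP//B3LYP-D3(BJ)/def2-SVP in the gas phase. The geometry's own level gives a 4.8 kcal/mol reaction energy in electronic energy between the minima at the two ends of the path at B3LYP-D3(BJ)/def2-SVP in the gas phase. The other count gives a 6.8 kcal/mol reaction energy in electronic energy between the separate, relaxed molecules of the two sides at ωB97M-V/def2-TZVP//B3LYP-D3(BJ)/def2-SVP in the gas phase. The blind forecast of -3.0 kcal/mol for the reaction energy in electronic energy between the separate, relaxed molecules of the two sides at ωB97M-V/def2-TZVP//B3LYP-D3(BJ)/def2-SVP in the gas phase was 9.8 kcal/mol too low.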